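Which bonds have to be made and broken, and between which labelled atoms, in `[CH:8]#[N+:9][CH2-:5].FC(F)[C:4]#[CH:7]>>FC(F)[C:4]1=[CH:7][CH:8]=[N:9][CH2:5]1`? The step drawn here, read from left to right, is a 1,3-dipolar cycloaddition of a nitrile ylide to an alkyne. You find two new bonds, C8-C7 and C5-C4, and each joins a carbon of one molecule to a carbon of the other. Is any bond gone altogether? None is: every pair of atoms bonded on the reactant side is still bonded on the product side. What about the multiple bonds? C7-C4 is drawn triple in the alkyne and double in the product, and the triple bond between carbon and nitrogen in the ylide is drawn double in the product. And the reacting atoms? In the ylide, N9 carries the positive charge and C5, a methylene end, carries the negative charge, while C8 bears one hydrogen. The alkyne has one hydrogen on C7 and a difluoromethyl group on C4. The product is a neutral five-membered ring of four carbons and one nitrogen. Both levels are run on one set of geometries, from B3LYP-D3(BJ)/def2-SVP; electronic energies in the gas phase are used throughout; reaction energies are differences between the separate, relaxed molecules of the two sides. The reaction energy of this step is -98.0 kcal/mol at B3LYP-D3(BJ)/def2-SVP, -92.4 kcal/mol at B3LYP-D3(BJ)/def2-TZVP; that is a shift of +5.6 kcal/mol. Over 296 counted steps of this class, the shift has a median of +5.6 kcal/mol, eight of ten from +5.1 kcal/mol to +6.4 kcal/mol; among those counted, this step lies inside that span. For a further step in this class, the reaction energy at B3LYP-D3(BJ)/def2-TZVP is estimated as the one at B3LYP-D3(BJ)/def2-SVP plus 5.6 kcal/mol, with a margin of 0.8 kcal/mol, that span's farthest reach from its median; it is the shift's spread that the margin measures: how near either level comes to the true value is another matter. On this step -98.0 kcal/mol plus 5.6 kcal/mol gives -92.4 kcal/mol, which is the value computed at B3LYP-D3(BJ)/def2-TZVP to the tenth.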